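Could you walk me through this step, atom by atom? Gladly, and we begin at the reacting atoms in `C[C:5](=O)[O:3]/[CH:6]=[N:7]/C1CC1>>C[C:5](=O)[N:7](C1CC1)[CH:6]=[O:3]`, where C5 carries a methyl group and a doubly bonded oxygen, and N7 carries a cyclopropyl group. The step drawn here, read from left to right, is a Mumm rearrangement. On the left stands `C[C:5](=O)[O:3]/[CH:6]=[N:7]/C1CC1`: O3 links the acetyl carbon C5 to C6, and C6 carries one hydrogen and a double bond to N7. N7 has two neighbours there, C6 and the cyclopropyl group. On the right stands `C[C:5](=O)[N:7]([CH:6]=[O:3])C1CC1`, an imide: N7 has three neighbours, namely C5, C6 and the cyclopropyl group, and an acetyl group and a formyl group share this nitrogen. C6 is the formyl carbon, with its hydrogen and O3. The new bond on the product side is N7-C5, and O3-C5 is gone. C6-O3 rises to a double bond, and C6-N7 drops to a single bond.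

A reaction energy is the difference between the reactant and the product, each at its lowest located minimum; the two levels differ in how the energy is computed, not in the structures: the geometries are those of B3LYP-D3(BJ)/def2-SVP; electronic energies in the gas phase are used throughout. From B3LYP-D3(BJ)/def2-SVP to ωB97M-V/def2-TZVP this step's reaction energy goes from -17.6 kcal/mol to -15.9 kcal/mol; the shift is +1.7 kcal/mol. Among the 147 steps counted for this class, the median shift is +2.3 kcal/mol and eight of ten fall between +1.5 kcal/mol and +3.1 kcal/mol; this step is among those counted and lies inside that span. For a further step of this class, the class's rule gives that step's reaction energy at ωB97M-V/def2-TZVP as the one at B3LYP-D3(BJ)/def2-SVP plus 2.3 kcal/mol, give or take 0.8 kcal/mol, as far as that span reaches from the median; what the margin covers is the shift's spread among the counted steps, not the error of either level. Worked on this step, -17.6 kcal/mol plus 2.3 kcal/mol makes -15.3 kcal/mol, against -15.9 kcal/mol at ωB97M-V/def2-TZVP; the two values lie 0.6 kcal/mol apart, inside the margin.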